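`CC(C)(C)[C@@H:4]1[CH2:2][C:6](=O)[CH2:5]1`

What exactly comes apart in this ring, and what becomes of each atom? Start with what the drawing shows at the reacting atoms: C4 bears a tert-butyl group and one hydrogen, C6 bears the carbonyl oxygen, and C2 and C5 are methylene carbons, each joined to both C4 and C6. The step as drawn is `CC(C)(C)[C@@H:4]1[CH2:2][C:6](=O)[CH2:5]1>>CC(C)(C)[CH:4]=[CH2:5].O=[C:6]=[CH2:2]`. As drawn, from left to right, this step is a [2+2] cycloreversion of a cyclobutanone to a ketene and an alkene. On the left stands one molecule, `CC(C)(C)[CH:4]1[CH2:2][C:6](=O)[CH2:5]1`, with a four-membered ring. On the right stand two molecules, the alkene `[CH2:5]=[CH:4]C(C)(C)C` and the ketene `[CH2:2]=[C:6]=O`. C2-C4 and C5-C6 break, and these two bonds are opposite sides of the ring. C4-C5 rises to a double bond, and C2-C6 rises to a double bond. No pair of atoms that stands apart on the left is joined on the right. The ketene holds C2, C6 and the oxygen; the alkene holds C4, C5 and the tert-butyl group.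

Electronic energies in the gas phase are used throughout; by reaction energy is meant the difference between the separate, relaxed molecules of the two sides; the two levels differ in how the energy is computed, not in the structures: the geometries are those of B3LYP-D3(BJ)/def2-SVP. The reaction energy of this step is 24.3 kcal/mol at M06-2X/def2-TZVP, 26.6 kcal/mol at ωB97M-V/def2-TZVP, a shift of +2.3 kcal/mol. Among the 53 steps counted for this class, the median shift is +2.3 kcal/mol and eight of ten fall between +2.0 kcal/mol and +2.7 kcal/mol; among those counted, this step lies inside that span. With a further step of this class in hand, its reaction energy at M06-2X/def2-TZVP plus 2.3 kcal/mol stands for the one at ωB97M-V/def2-TZVP; 0.4 kcal/mol is the margin, as far as that span reaches from the median; it is the shift's spread that the margin measures: how near either level comes to the true value is another matter. On this step 24.3 kcal/mol plus 2.3 kcal/mol gives 26.6 kcal/mol, which is the value computed at ωB97M-V/def2-TZVP to the tenth.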